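Which bonds change in the step `[C@H]12CCC[C@@H]2C(NC(=O)N1[C@H]1S[C@H](CO)[C@H:5]([O:8][C:4](=[O:7])C)[CH2:3]1)=O>>[OH:7][C:4](=[O:8])C.[CH:5]1[C@@H](CO)S[C@@H]([CH:3]=1)N1[C@@H]2CCC[C@@H]2C(=O)NC1=O`, and how high is its barrier?

The reactant is built on a five-membered ring that holds one sulfur atom. An acetate group sits on the ring carbon C5, joined through O8; C4 is its carbonyl carbon and O7 its carbonyl oxygen. The ring neighbour C3 is a methylene carbon, and H3 is one of its two hydrogens. The next ring carbon beyond C3 bears a nitrogen of the fused bicyclic unit, and the next ring carbon beyond C5 bears the hydroxymethyl group.

The reaction is a loss of acetic acid from an acetate.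

Reading both sides, one bond forms, O7-H3, and two break, O8-C5 and C3-H3. C4-O7 turns into a single bond, while C4-O8 and C5-C3 each rise to a double bond. How long are the changing bonds at the transition state?

For the two bonds that break, the optimised structures give an O8-C5 length of 1.45 Å at the path's reactant end and C3-H3 at 1.09 Å at the reactant end of the path. Against these stands O7-H3 at 1.34 Å and O8-C5 at 2.02 Å and C3-H3 at 1.29 Å at the transition state. The new bond in acetic acid shows O7-H3 at 0.98 Å at the end of the path.

Here the Wiberg bond orders were taken from GFN2-xTB. What are the bond orders of the changing bonds at the saddle point? The calculation shows a bond order of 0.33 for O7-H3 in the transition state, a bond order of 0.32 for O8-C5 and a bond order of 0.48 for C3-H3. Around C4 the two carbon-oxygen bonds show a bond order of 1.45 for C4-O7 and a bond order of 1.44 for C4-O8. The ring carries a bond order of 1.35 for C5-C3.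

How high does the barrier lie, and where does the step end? OrbMol v2 (a neural network potential) yielded the geometries and energies. The potential stands in for ωB97M-V with def2-TZVPD. A small network taught on related steps at the potential's target DFT level corrected each electronic energy. As for the energies, gas-phase electronic energy is meant, measured from the reactant-side minimum. The calculation puts the step at a 41.0 kcal/mol barrier. Beside it stands an energy change of 0.8 kcal/mol from start to end of the path, with the products still together as one complex. The barrier is that of one initial conformer. Zero-point energy is left out of the electronic energies, while a hydrogen moves in this step. The drawing leaves out a hydrogen bond from a hydroxyl hydrogen to O8, present at the transition state and at the end.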